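`O=C1CC/[N+:9](=[CH:2]\c2ccccc2)[N-:3]1.C[CH:6]=[O:4]`

Two new bonds have to be made here, C2-C6 and N3-O4. C2-N9 drops to a single bond, and C6-O4 drops to a single bond. The reaction as drawn is `O=C1CC/[N+:9](=[CH:2]\c2ccccc2)[N-:3]1.C[CH:6]=[O:4]>>C[C@@H:6]1[C@@H:2](c2ccccc2)[N:9]2CCC(=O)[N:3]2[O:4]1`.

The left-hand partner is built on a five-membered ring of a carbonyl carbon, two methylene carbons and two nitrogens. N3 is bonded to the carbonyl carbon and bears the negative charge. N9 bears the positive charge and is doubly bonded to C2, which stands outside the ring. C2 carries a phenyl group and one hydrogen. In the other partner, an aldehyde, C6 carries a methyl group and one hydrogen and is doubly bonded to O4. On the right of the arrow, a second five-membered ring appears, made of two carbons, two nitrogens and one oxygen, and it shares the nitrogen-nitrogen bond with the first ring.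

As drawn, from left to right, this step is a 1,3-dipolar cycloaddition of an azomethine imine to a carbonyl group. This way round is one of two ways in which these two partners could add; calculation alone does not settle which way such partners take in an experiment.

Someone who makes molecules wants to know where the top of the climb lies and how the two new bonds share the work. The ground rules for the numbers come now. Here the level is B3LYP-D3(BJ)/def2-SVP in the gas phase, energies are told in electronic energy and a barrier is measured from the complex of the two partners, save where something else is named. The bond orders are of Wiberg's kind, in the IAO basis.

Where does the transition state lie? 65% of the stretch of the path in which the bonds change lies before the transition state. How far have the two forming bonds come at that stage? At the transition state the two forming bonds stand, on average, at 54% of their change in bond order; under 40% counts as early and over 60% as late, so it is central; the per cent of the stretch measures something else, the place on the way. The bonds to read next are C2-C6 and N3-O4: the point at 65% of the stretch of the path in which the bonds change has an electronic energy at B3LYP-D3(BJ)/def2-SVP in the gas phase of 32.4 kcal/mol above the complex of the two partners, with 1.78 Å for C2-C6 (bond order 0.67), 2.13 Å for N3-O4 (0.31). In the calculation, the climb of this step comes out as a barrier of 32.4 kcal/mol above the complex of the two partners, in electronic energy at B3LYP-D3(BJ)/def2-SVP in the gas phase. Beside it stands a barrier of 31.2 kcal/mol above the complex of the two partners, in electronic energy at ωB97M-V/def2-TZVP//B3LYP-D3(BJ)/def2-SVP in the gas phase.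

Do C2-C6 and N3-O4 change together, or one after the other? Along the path N3-O4 lags behind C2-C6. C2-C6 has made half of its change by 54% of the stretch of the path in which the bonds change, and N3-O4 has made half of its change by 74% of that stretch. The path runs in one stage.

Look again at C2-C6 and N3-O4: the point at 100% of the stretch of the path in which the bonds change has an electronic energy at B3LYP-D3(BJ)/def2-SVP in the gas phase of 29.4 kcal/mol above the complex of the two partners, with 1.58 Å for C2-C6 (bond order 0.93), 1.63 Å for N3-O4 (0.75). The calculation gives the whole step a 28.1 kcal/mol reaction energy between the minima at the two ends of the path, in electronic energy at B3LYP-D3(BJ)/def2-SVP in the gas phase. With the geometries unchanged, a better level, ωB97M-V/def2-TZVP, gives this step a reaction energy of +18.7 kcal/mol.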